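In `C=[C:1](C[C:6](N)=[C:3](N)N)[C:2]#N` the atom C1 carries a terminal methylene group, the cyano carbon C2 and a methylene bridge that leads to C6. C6 bears one amino group and is drawn with a double bond to C3, which bears two amino groups.

What has to change to reach `C=[C:1]1C[C@:6]1(N)[C:3](N)(N)[C:2]#N`? The cyano group leaves C1 and ends on C3. C1-C2 breaks and C3-C2 forms. C6-C1 forms as well, and with the bridging methylene carbon it closes the three-membered ring drawn in the product. C3-C6 drops to a single bond.

How are the reacting atoms arranged at the saddle point? C1, C2, C3 and C6 form a ring of four atoms there. The saddle point and the minima on both sides of it were optimised at B3LYP-D3(BJ)/def2-SVP.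

How high is the climb for a cyano shift joined to a ring closure? A convention comes before any energy: unless something else is named, an energy here is an electronic energy at B3LYP-D3(BJ)/def2-SVP in the gas phase, and a barrier is counted from the minimum at the reactant end of the path. For this step the calculation finds a barrier in electronic energy above the minimum at the reactant end of the path at B3LYP-D3(BJ)/def2-SVP in the gas phase that comes to 76.6 kcal/mol. Where does the product end of the path lie? The same optimisations yield a 26.3 kcal/mol reaction energy in electronic energy between the minima at the two ends of the path at B3LYP-D3(BJ)/def2-SVP in the gas phase.

What remains when the dispersion term is left out? A single point of that kind has a barrier in electronic energy above the minimum at the reactant end of the path at B3LYP/def2-SVP//B3LYP-D3(BJ)/def2-SVP in the gas phase that comes to 77.3 kcal/mol, along with a 26.9 kcal/mol reaction energy in electronic energy between the minima at the two ends of the path at B3LYP/def2-SVP//B3LYP-D3(BJ)/def2-SVP in the gas phase. As for the term itself, at B3LYP-D3(BJ)/def2-SVP, in electronic energy, the D3(BJ) dispersion term moves the barrier, counted from the minimum at the reactant end of the path, by 0.8 kcal/mol, which counts as about the same.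

What does the remaining level say about this saddle point? Its single points come out with a barrier in electronic energy above the minimum at the reactant end of the path at M06-2X/def2-TZVP//B3LYP-D3(BJ)/def2-SVP in the gas phase that comes to 80.6 kcal/mol, and for the two ends of the path with a 22.3 kcal/mol reaction energy in electronic energy between the minima at the two ends of the path at M06-2X/def2-TZVP//B3LYP-D3(BJ)/def2-SVP in the gas phase. Set against the geometry's own level, in electronic energy in the gas phase, the change from B3LYP-D3(BJ)/def2-SVP to M06-2X/def2-TZVP//B3LYP-D3(BJ)/def2-SVP raises the barrier, counted from the minimum at the reactant end of the path, by 4.1 kcal/mol.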